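Which way round does this ylide add to the methoxy alkyne, and what barrier does each orientation have?

Begin with the drawings. One partner is the ylide `C=C/[CH:2]=[N+:6](/C)[CH2-:1]`. Its end C1 is a bare methylene carbon with the formal negative charge, its other end C2 carries a vinyl group, and N6 between them holds the formal positive charge and a methyl group. The other partner is the alkyne `CO[C:7]#[C:5]C`. Here C7 bears the methoxy group and C5 bears a methyl group.

Each end of the ylide can meet either end of the alkyne, and that makes a fork. One orientation is drawn as `C=C/[CH:2]=[N+:6](/C)[CH2-:1].CO[C:7]#[C:5]C>>C=C[C@@H:2]1[N:6](C)[CH2:1][C:5](C)=[C:7]1OC`: C2-C7 forms and C1-C5 forms. This puts C7 on the vinyl-bearing carbon, and we call it the path with the methoxy-bearing carbon at substituted carbon. The other orientation is drawn as `C=C/[CH:2]=[N+:6](/C)[CH2-:1].CO[C:7]#[C:5]C>>C=C[C@@H:2]1[N:6](C)[CH2:1][C:7](OC)=[C:5]1C`: C2-C5 forms and C1-C7 forms. This puts C7 on the bare methylene carbon, and we call it the path with the methoxy-bearing carbon at unsubstituted carbon. Each product is a five-membered ring holding N6, C1, C2, C5 and C7, and in both C2-N6 drops to a single bond and C5-C7 drops from a triple to a double bond.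

Before the calculation speaks, take a blind forecast made from the structures alone. The forecaster reasoned that the methoxy oxygen would donate into the triple bond. It reasoned that C5 would then be the electron-rich end of the alkyne and that C7 would be the end a nucleophile would approach. The forecaster thought that C1 would be the most nucleophilic ylide carbon. It thought that the vinyl group would make C2 the more accepting end. The forecaster expected that pairing C1 with C7 and C5 with C2 would give the best electronic match. The reverse pairing should give a poorer one. The forecaster expected that the path with the methoxy-bearing carbon at unsubstituted carbon would have the lower barrier, and it guessed a figure for the gap.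

What follows is electronic energy at ωB97M-V/def2-TZVP on geometries from B3LYP-D3(BJ)/def2-SVP in the gas phase, with each barrier counted from the separated molecules, wherever nothing else is named. On the order of the two barriers, the blind forecast that the methoxy-bearing carbon at unsubstituted carbon path would have the lower barrier holds: the barrier in electronic energy above the separated molecules at ωB97M-V/def2-TZVP//B3LYP-D3(BJ)/def2-SVP in the gas phase on the methoxy-bearing carbon at unsubstituted carbon path, 1.3 kcal/mol, is lower than that on the methoxy-bearing carbon at substituted carbon path, 2.9 kcal/mol. The blind forecast of 2.0 kcal/mol for the gap by which the methoxy-bearing carbon at unsubstituted carbon path would lie below the other, both barriers taken in electronic energy above the separated molecules at ωB97M-V/def2-TZVP//B3LYP-D3(BJ)/def2-SVP in the gas phase, came out 0.4 kcal/mol too large, which counts as a hit.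

Now let us walk to the saddle points. At each transition state the reacting atoms form a ring of five atoms. Start with the path that puts the methoxy-bearing carbon at substituted carbon. C1-C5 at the transition state of the methoxy-bearing carbon at substituted carbon path, 2.51 Å, is longer than C2-C7, 2.41 Å. Then the other path. C2-C5 at the transition state of the methoxy-bearing carbon at unsubstituted carbon path, 2.90 Å, is longer than C1-C7, 2.30 Å.

Lengths are one measure of progress, and bond orders are another; bond orders are Wiberg bond orders in the IAO basis, at B3LYP-D3(BJ)/def2-SVP. Setting the two paths side by side, the mean share of their change in bond order that the two forming bonds have made at the transition state of the methoxy-bearing carbon at substituted carbon path, 20%, and that at the transition state of the methoxy-bearing carbon at unsubstituted carbon path, 16%, are about the same. Next comes the synchronicity: the synchronicity at the transition state of the methoxy-bearing carbon at unsubstituted carbon path, 0.65, is smaller than that at the transition state of the methoxy-bearing carbon at substituted carbon path, 0.98. At the transition state of the methoxy-bearing carbon at substituted carbon path, C1-C5 and C2-C7 are about equally far along. The transition state is early in both paths.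

So where does that leave your question? The barrier in electronic energy above the separated molecules at ωB97M-V/def2-TZVP//B3LYP-D3(BJ)/def2-SVP in the gas phase of the methoxy-bearing carbon at unsubstituted carbon path lies 1.6 kcal/mol below that of the methoxy-bearing carbon at substituted carbon path. The methoxy-bearing carbon at unsubstituted carbon path is favoured over the methoxy-bearing carbon at substituted carbon path, of the paths computed.

You may also ask about the two products. The reaction energy in electronic energy between the separate, relaxed molecules of the two sides at ωB97M-V/def2-TZVP//B3LYP-D3(BJ)/def2-SVP in the gas phase on the methoxy-bearing carbon at substituted carbon path, -89.2 kcal/mol, and that on the methoxy-bearing carbon at unsubstituted carbon path, -89.6 kcal/mol, are about the same.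

One more pair of barriers is worth seeing: the barrier in electronic energy above the separated molecules at B3LYP-D3(BJ)/def2-SVP in the gas phase on the methoxy-bearing carbon at substituted carbon path, 1.6 kcal/mol, is higher than that on the methoxy-bearing carbon at unsubstituted carbon path, -1.4 kcal/mol.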